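The step has two molecules on its left side and one on its right: `C1CC[CH:5]=[N+:8]([O-:2])C1.CS[C:7]#[C:6]C>>CS[C:7]1=[C:6](C)[C@H:5]2CCCC[N:8]2[O:2]1`. The step drawn here, read from left to right, is a 1,3-dipolar cycloaddition of a nitrone to an alkyne.

On the left, one molecule is `[O-:2][N+:8]1=[CH:5]CCCC1`, a six-membered ring that contains the double bond C5-N8. C5 bears one hydrogen. N8 bears O2, with a formal plus charge on N8 and a formal minus charge on O2. The other molecule, `C[C:6]#[C:7]SC`, is an open chain built around the triple bond C6-C7. C7 bears a methylthio group, attached through its sulfur, and C6 bears a methyl group. The two alkyne carbons therefore carry different groups, and the drawing pairs each with one end of the partner: C6 with C5, and C7 with O2.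

On the right stands a single molecule, `CS[C:7]1=[C:6](C)[C@H:5]2CCCC[N:8]2[O:2]1`. C5-C6 forms as a new carbon-carbon bond, and O2-C7 forms as a new carbon-oxygen bond. No bond is lost outright: C5-N8 drops to a single bond, and C6-C7, a triple bond on the left, is a double bond on the right. The formal charges on N8 and O2 are gone. The new ring has five atoms and shares C5 and N8 with the six-membered ring. C5 is a stereocentre in the product, drawn with one configuration.

Both reaction energies are taken between the separate, relaxed molecules of the two sides, the reactant side's energy being taken off the product side's; in this class two molecules become one; a single level serves throughout, B3LYP-D3(BJ)/def2-SVP in the gas phase, for geometries and harmonic frequencies too; each species counts as an ideal gas at 1 atm, 298.15 K. A correction of +18.1 kcal/mol leads from this step's reaction energy of -47.0 kcal/mol in electronic energy to -28.9 kcal/mol in free energy. The entropy term alone comes to +15.5 kcal/mol: the product is one molecule where two moved and turned freely, and that motion is now vibration; zero-point energy and thermal enthalpy make up the other +2.6 kcal/mol of the correction. Whatever the class, over 22,021 computed steps in which two molecules become one, the largest with 28 non-hydrogen atoms, the corrections have their median at +18.1 kcal/mol; +16.1 kcal/mol to +19.7 kcal/mol holds four in five; where no class is known, add 18.1 kcal/mol to the electronic reaction energy and keep a margin of 2.0 kcal/mol. The margin is too narrow for some kinds of joining, though, whose correction is only about 15 kcal/mol. +16.9 kcal/mol is the median correction of 422 counted steps of this one class; four in five of them lie from +15.4 kcal/mol to +18.3 kcal/mol; this step's own correction lies inside that range. For a further step of the class: add 16.9 kcal/mol to its electronic reaction energy to obtain the one in free energy; margin 1.5 kcal/mol, as far as that range reaches from the median; such a margin covers the correction alone and says nothing of how accurate either reaction energy is. On this step the rule by the count of molecules gives -28.9 kcal/mol, which is the computed value to the tenth. With the class's median instead, -47.0 kcal/mol plus 16.9 kcal/mol makes -30.1 kcal/mol, 1.2 kcal/mol away from the computed -28.9 kcal/mol, inside the class's margin of 1.5 kcal/mol; here the coarser rule comes nearer.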